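Student: In `C[C:2](C)=[N+:7]=[N-:5].CCC[C:1]#[N:4]>>CCC[C:1]1=[N:4][N:5]=[N:7][C:2]1(C)C`, what happens to the two molecules, and how high is the way there?

Tutor: Start with the drawing and see what stands around each reacting atom. C2 carries two methyl groups and a double bond to N7, and N7 is bonded in turn to N5, the end of the diazo unit. On the other molecule, C1 carries a propyl chain and a triple bond to N4. The step drawn here, read from left to right, is a 1,3-dipolar cycloaddition of a diazo compound to a cyano group. To keep the two apart, partner A is `C[C:2](C)=[N+:7]=[N-:5]`, which bears C2, N5 and N7, and partner B is `CCC[C:1]#[N:4]`, which bears C1 and N4.

Now compare the two sides. The product `CCC[C:1]1=[N:4][N:5]=[N:7][C:2]1(C)C` holds a five-membered ring. Two bonds form to close it, C2-C1 and N5-N4. C2-N7 drops to a single bond, and C1-N4 drops to a double bond. That leaves several open questions. How long are the new bonds at the transition state? How far has each one come? Which partner passes charge to the other? What does it cost to bend the partners into shape? Where does the step end?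

Take the lengths. In the optimised transition state, where the reacting atoms form a ring of five atoms, the calculation has C2-C1 at 2.05 Å and N5-N4 at 2.29 Å at the transition state. The finished ring has a C2-C1 distance of 1.51 Å at the product end of the path and an N5-N4 distance of 1.46 Å.

For a measure of progress we turn to bond orders and charges, and by bond order is meant the Wiberg bond order in the IAO basis, by charge the IAO charge, at B3LYP-D3(BJ)/def2-SVP. How far has each new bond come? Here C2-C1 has covered 42% of the way to its product bond order at the transition state, and N5-N4 has covered 26% of the way to its product bond order. Next, the two forming bonds have made 34% of their change in bond order on average. What of the bonds already present in the two partners? The saddle point carries a bond order of 1.16 for C2-N7, a bond order of 2.49 for C1-N4 and a bond order of 2.35 for N7-N5. Put together with the path as a whole, the path has a single stage, and the saddle point is early.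

Which way does the charge go? Partner A has given up 0.19 e of charge at the transition state, and partner B has taken up 0.19 e of charge at the transition state. And how do the frontier orbitals of the two partners line up? The gap from the HOMO of partner B to the LUMO of partner A at B3LYP-D3(BJ)/def2-SVP, 7.8 eV, is larger than the gap from the HOMO of partner A to the LUMO of partner B at B3LYP-D3(BJ)/def2-SVP, 6.1 eV.

Now for the energies, and one convention: unless something else is named, barriers are counted from the separated molecules and given in free energy (harmonic, 1 M), in the gas phase, at ωB97M-V/def2-TZVP//B3LYP-D3(BJ)/def2-SVP. How high is the step? The calculation gives a 30.6 kcal/mol barrier at ωB97M-V/def2-TZVP//B3LYP-D3(BJ)/def2-SVP in the gas phase, in free energy (harmonic, 1 M), above the separated molecules.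

What does it cost, in electronic energy, to bend each partner into shape, and what comes back from their contact? The 20.4 kcal/mol of electronic energy to distort partner A, the 14.0 kcal/mol of electronic energy to distort partner B and the electronic interaction energy of -18.1 kcal/mol between them add up to the barrier of 16.3 kcal/mol in electronic energy above the separated molecules at B3LYP-D3(BJ)/def2-SVP in the gas phase.

Where does the step end? The two sides are separated by a reaction energy of -2.7 kcal/mol at ωB97M-V/def2-TZVP//B3LYP-D3(BJ)/def2-SVP in the gas phase, in free energy (harmonic, 1 M), between the separate, relaxed molecules of the two sides.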